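Two molecules stand on the board, and we begin with their frontier orbitals: partner A is `C[N:9]=[C:1]=[N:4]c1ccccc1OC`, which bears C1, N4 and N9, and partner B is `[O:5]=[CH:2][OH:8]`, which bears C2, O5, H8 and O8. For partner A the calculation places the HOMO of partner A at -5.7 eV at B3LYP-D3(BJ)/def2-SVP and the LUMO of partner A at -0.7 eV at B3LYP-D3(BJ)/def2-SVP. Partner B has the HOMO of partner B at -8.0 eV at B3LYP-D3(BJ)/def2-SVP and the LUMO of partner B at -0.1 eV at B3LYP-D3(BJ)/def2-SVP. Which pairing of a filled orbital with an empty one has the narrower gap? The gap from the HOMO of partner B to the LUMO of partner A at B3LYP-D3(BJ)/def2-SVP, 7.3 eV, is larger than the gap from the HOMO of partner A to the LUMO of partner B at B3LYP-D3(BJ)/def2-SVP, 5.6 eV.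

Now let us write out the whole step as drawn: `COc1ccccc1[N:4]=[C:1]=[N:9]C.[O:5]=[CH:2][OH:8]>>COc1ccccc1[NH:4]/[C:1](=[N:9]/C)[O:5][CH:2]=[O:8]`. As drawn, from left to right, this step is an addition of a carboxylic acid to a carbodiimide over a ring of six, giving the O-acylisourea.

We read the structures slowly. C1 is bonded only to N4 and N9. N4 carries the benzene ring, and that ring has a methoxy group on the carbon next to the one joined to N4. N9 carries a methyl group. In partner B, C2 holds a hydrogen atom, O5 by a double bond and O8 by a single bond, and H8 is bonded to O8. Two bonds form, N4-H8 and C1-O5, and one breaks, O8-H8. As drawn, N4-C1 drops to a single bond, O5-C2 drops to a single bond, and C2-O8 rises to a double bond. So H8 has to pass from O8 to N4, and O5 has to reach C1. How far has each of the three bonds come at the transition state? Does charge pass from one partner to the other? How high is the barrier, and where does the step end?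

The saddle point has a single imaginary frequency of 865i cm-1, and the optimised structure shows 1.21 Å for N4-H8 and 2.08 Å for C1-O5 and 1.30 Å for O8-H8 at the transition state. For comparison, the bond that breaks starts from O8-H8 measuring 1.00 Å at the reactant end of the path. The two new bonds finish with N4-H8 measuring 1.02 Å at the product end of the path and C1-O5 measuring 1.42 Å. What moves in the imaginary mode? O8-H8 makes up 55% of the stretching of the three forming and breaking bonds in the imaginary mode, and N4-H8 makes up 43% of the stretching of the three forming and breaking bonds in the imaginary mode. C1-O5 makes up 3% of the stretching of the three forming and breaking bonds in the imaginary mode.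

To speak of progress we fix our terms: by bond order is meant the Wiberg bond order in the IAO basis, by charge the IAO charge, at B3LYP-D3(BJ)/def2-SVP. N4-H8 stands at 57% of its change in bond order at the transition state, and O8-H8 stands at 56% of its change in bond order. C1-O5 stands at 27% of its change in bond order. And the two bonds to H8 over the whole path? Along the path N4-H8 and O8-H8 change together. Where between the two ends does the saddle point lie? The three forming and breaking bonds have made 47% of their change in bond order on average at the transition state, and this is a central transition state. Which way has the charge gone? Partner A has given up 0.18 e of charge at the transition state, and partner B has taken up 0.18 e of charge at the transition state.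

That leaves the energies. Unless something else is named, barriers are counted from the complex of the two partners and given in enthalpy, in the gas phase, at ωB97M-V/def2-TZVP//B3LYP-D3(BJ)/def2-SVP. The calculation gives a barrier that comes to 14.8 kcal/mol in enthalpy above the complex of the two partners at ωB97M-V/def2-TZVP//B3LYP-D3(BJ)/def2-SVP in the gas phase. The path closes with a -5.0 kcal/mol reaction energy in enthalpy between the minima at the two ends of the path at ωB97M-V/def2-TZVP//B3LYP-D3(BJ)/def2-SVP in the gas phase.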